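`C[Si](C)(C)O[CH2:3][C:4](=O)[N:6]=[N+:8]=[N-:5]>>C[Si](C)(C)O[CH2:3][N:6]=[C:4]=O.[N:8]#[N:5]`

`CC(=O)OC[CH2:3][C:4](=O)[N:6]=[N+:8]=[N-:5]>>CC(=O)OC[CH2:3][N:6]=[C:4]=O.[N:8]#[N:5]`

Read from left to right, both reactions drawn here are of one class: each is a Curtius rearrangement.

What stays the same in both reactions is the reacting core: an acyl azide in which the methylene carbon C3 is bonded to the carbonyl carbon C4, C4 is bonded to N6, and N6 heads the azide chain N6, N8, N5. In the trimethylsiloxy member and the acetoxymethyl member alike, the new bond C3-N6 forms, while C3-C4 and N6-N8 break. C4-N6, drawn single in the azide, rises to a double bond. N8-N5 is drawn double in the azide and triple in the product. Each reaction gives two products: an isocyanate, in which N6 stands between C3 and C4, and dinitrogen, made up of N8 and N5. One group is changed, and it stands on C3, an atom at which one bond forms and one breaks. In the trimethylsiloxy member, C3 carries a trimethylsiloxy group: an oxygen bonded to C3 and to a silicon atom with three methyl groups. In the acetoxymethyl member, C3 carries an acetoxymethyl group: a further methylene carbon bonded to C3 and to the oxygen of an acetate ester.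

Electronic energy and the level B3LYP-D3(BJ)/def2-SVP apply to every barrier here; both media use one set of geometries, optimised in the gas phase; which barrier is the lower is said only for gaps over 1.0 kcal/mol; either member's barrier starts from the reactant at its lowest located minimum.

In the gas phase, the trimethylsiloxy member has a barrier of 33.6 kcal/mol and the acetoxymethyl member one of 36.1 kcal/mol; the trimethylsiloxy member's is the lower by 2.5 kcal/mol.

In a conductor-like polarizable continuum model of toluene the calculation gives 33.4 kcal/mol for the trimethylsiloxy member and 35.7 kcal/mol for the acetoxymethyl member: the two lie 2.3 kcal/mol apart, and the trimethylsiloxy member has the lower barrier.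

The trimethylsiloxy member's barrier moves by -0.2 kcal/mol from the gas phase to the conductor-like model of toluene, the acetoxymethyl member's by -0.4 kcal/mol; with its sign, as the acetoxymethyl member's barrier less the trimethylsiloxy member's, the gap reads +2.5 kcal/mol and then +2.3 kcal/mol: a move of 0.2 kcal/mol.

With 238 pairs of 183 reactions of this class counted, a single barrier moves by a median of 0.8 kcal/mol, the gap of a pair by a median of 0.1 kcal/mol, signs left aside; eight of ten gaps stay within 0.3 kcal/mol; the order that is called in the gas phase, in 100 pairs, stands in the conductor-like model of toluene in 91, is turned round in none and is too close to call in 9; this pair is one of those counted.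

Where a further pair of the class comes in, carry the gap over from the gas phase to the conductor-like model of toluene unchanged and allow 0.3 kcal/mol, which covers eight cases of ten; against a gap's 0.1 kcal/mol, a barrier's own median move is 0.8 kcal/mol: twice as much or more; these numbers leave aside how near the continuum model comes to the truth.

This pair's gap moves by 0.2 kcal/mol, within the allowance of 0.3 kcal/mol; the trimethylsiloxy member has the lower barrier in the gas phase and in the conductor-like model of toluene alike: the order holds.

How often such an estimate holds was counted on some computed cases of the class; for further cases it may hold less often.

B3LYP-D3(BJ)/def2-SVP puts the gas-phase barriers too high: on the same geometries ωB97M-V/def2-TZVP gives 27.6 kcal/mol for the trimethylsiloxy member and 28.1 kcal/mol for the acetoxymethyl member. By those values the two barriers are too close to rank. In toluene, by the same solvent shifts as above, they become 27.4 kcal/mol for the trimethylsiloxy member and 27.7 kcal/mol for the acetoxymethyl member, so there the two barriers are too close to rank.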